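Here is the reaction as drawn, so read it with care: `FC(c1cc(ccc1)C(/N=c1\sc2c(cc(c(F)c2)F)n1[CH:5]CC)=O)(F)F.C(#N)[CH:4]=[CH2:9]>>C(c1cccc(c1)C(F)(F)F)(=O)/N=c1/n(c2cc(F)c(F)cc2s1)[C@H:5](CC)[CH2:9][CH:4]C#N`. Begin with C5. It carries one hydrogen, an ethyl group and a ring nitrogen of the substrate, and as drawn it bears an unpaired electron. That nitrogen belongs to a five-membered ring that also holds a sulfur atom and is fused to a difluorinated benzene ring. The neighbouring ring carbon bears a doubly bonded nitrogen, which in turn carries a carbonyl group joined to a benzene ring with a trifluoromethyl group. Now the partner. C9 is the methylene end of the double bond in the acrylonitrile, and C4, the other alkene carbon, bears the cyano group. The step is an attack of a carbon radical on an alkene bearing an acceptor group.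

What has to change? One bond forms, C5-C9, and none breaks. C9-C4 falls to a single bond, and in the product C4 carries the unpaired electron next to the cyano group. So what is open? How long is the forming bond at the saddle point, how long is C9-C4 there, and what is the barrier?

At the saddle point you find a C5-C9 distance of 2.28 Å at the saddle point and C9-C4 at 1.36 Å in the transition structure. Now the two outer pictures. The acrylonitrile shows a C9-C4 separation of 1.33 Å in the path's first minimum. The finished molecule has C5-C9 at 1.54 Å at the product end and C9-C4 at 1.49 Å at the product end.

Now for the energies: barriers start from the partners' complex, in gas-phase electronic energy. OrbMol v2 (a neural network potential) gave both geometries and energies. For this step the computation shows a barrier of 6.5 kcal/mol. And where does the step finish? It carries a -24.0 kcal/mol reaction energy, from one end of the path to the other. A single conformer and arrangement of the partners was followed, and a lower one may exist. The potential imitates ωB97M-V/def2-TZVPD.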